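The ethyl member: `CC[C:3](C)=[N+:1]=[N-:5].C[C:7]#[C:8]Br>>CC[C@@:3]1(C)[N:1]=[N:5][C:8](Br)=[C:7]1C`

The methoxycarbonyl member: `COC(=O)[C:3](C)=[N+:1]=[N-:5].C[C:7]#[C:8]Br>>COC(=O)[C@:3]1(C)[N:1]=[N:5][C:8](Br)=[C:7]1C`

One class holds both reactions shown: taken from left to right as drawn, either one is a 1,3-dipolar cycloaddition of a diazo compound to an alkyne.

One group is swapped between these two drawings: where the ethyl member has an ethyl group on C3, the methoxycarbonyl member has a methoxycarbonyl group, joined to C3 through its carbonyl carbon. On the left-hand side of each reaction stand two separate molecules. One is the diazo compound, with C3 doubly bonded to N1, N1 doubly bonded to N5, a formal plus charge on N1 and a formal minus charge on N5; C3 also carries a methyl group. The other is the alkyne, the same molecule in both reactions, with a triple bond between C7 and C8, a methyl group on C7 and bromine on C8. On the right-hand side stands one neutral molecule with a ring of five atoms: C3, N1, N5, C8 and C7. Two bonds are new there: C3-C7 forms and N5-C8 forms. C3-N1 drops to a single bond. C7-C8, triple on the left, is a double bond on the right. The formal charges on N1 and N5 are gone. The swapped group sits directly on C3, an atom whose bonds change, on both sides: on the left at the diazo carbon, on the right at a ring carbon with four single bonds.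

A reaction energy is, for both members, the difference between the separate, relaxed molecules of the two sides, left-hand side subtracted from right-hand side; the same structures, those optimised in the gas phase, are used in both media; the level B3LYP-D3(BJ)/def2-SVP and electronic energy are common to the four reaction energies; lower means more negative or less positive, and a lower member is named only where the two differ by more than 1.0 kcal/mol.

The ethyl member has a reaction energy of -61.1 kcal/mol in the gas phase, the methoxycarbonyl member one of -49.8 kcal/mol, so that the ethyl member lies 11.3 kcal/mol lower.

In a conductor-like polarizable continuum model of toluene, -62.0 kcal/mol is computed as the reaction energy of the ethyl member, -50.5 kcal/mol as that of the methoxycarbonyl member; the two differ by 11.5 kcal/mol, with the ethyl member the lower.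

The difference, the methoxycarbonyl member's reaction energy less the ethyl member's, is what a formal exchange would cost or give: the methoxycarbonyl member's reaction forwards together with the ethyl member's backwards.

On going from the gas phase to the conductor-like model of toluene the reaction energy of the ethyl member shifts by -0.9 kcal/mol, the one of the methoxycarbonyl member by -0.7 kcal/mol; that takes the difference from +11.3 kcal/mol to +11.5 kcal/mol: a change of 0.2 kcal/mol.

For 329 pairs from 315 reactions of the class, a pair's difference changes by a median of 0.3 kcal/mol, against 0.5 kcal/mol for a reaction energy alone, both as sizes; in eight pairs out of ten the change is 0.8 kcal/mol or less; a lower member can be named in the gas phase in 261 pairs: in the conductor-like model of toluene the same member is lower in 241, the other in none, and the call is too close in 20; this pair is part of that count.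

If the pair is a new one of this class, no correction is applied: the difference in the gas phase is taken over in the conductor-like model of toluene, and eight times out of ten that misses by 0.8 kcal/mol or less; the lower member stays the lower in 241 of 261 pairs that can be ranked; the 0.3 kcal/mol of a difference compares with 0.5 kcal/mol for a reaction energy on its own: larger, though not double; what is measured is the change of medium, not the error of the continuum model.

Carried over unchanged, this pair's difference would be off by 0.2 kcal/mol, within the 0.8 kcal/mol allowed; the ethyl member stays the lower member, in the gas phase and in the conductor-like model of toluene.

How often such an estimate holds was counted on some computed cases of the class; for further cases it may hold less often.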